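`C[N+:3](=[CH2:2])[B-:9](F)(F)[CH2:4]/[CH:5]=[CH:7]/C`

The boron atom B9 carries two fluorine atoms and a formal negative charge, and it is bonded to N3 and to the methylene carbon C4. N3 carries a formal positive charge, a methyl group and a double bond to the methylene carbon C2. C4 is bonded to C5, C5 is joined by a double bond to C7, and C7 bears a methyl group. Counting from C2 through N3, B9, C4 and C5 to C7 gives a chain of six atoms, so a bond between its two ends closes a ring. The step as drawn is `C[N+:3](=[CH2:2])[B-:9](F)(F)[CH2:4]/[CH:5]=[CH:7]/C>>C[N:3]([CH2:2][C@@H:7](C)[CH:5]=[CH2:4])[B:9](F)F`. As drawn, from left to right, this step is a transfer of the allyl group from boron to the imine carbon within the adduct of an allylborane with an imine, over a ring of six, giving an aminoborane.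

One bond forms and one breaks: C7-C2 forms, and C4-B9 breaks. The drawing also shows that C5-C4 rises to a double bond, that C7-C5 drops to a single bond and that N3-C2 drops to a single bond. In the drawn product, C7 bears a hydrogen, the methyl group, C2 and C5, C4 is a methylene end, and neither N3 nor B9 has a formal charge. The drawing leaves open the height of the climb, the place of the transition state on the path and the order of the bond changes.

For the energies that come next, unless the sentence names something else, read every energy as electronic energy at B3LYP-D3(BJ)/def2-SVP in the gas phase and every barrier as measured from the minimum at the reactant end of the path. Bond orders are Wiberg bond orders in the IAO basis. For the atom pairs C7 and C2, and C4 and B9, 25% of the way along the stretch of the path in which the bonds change, the electronic energy at B3LYP-D3(BJ)/def2-SVP in the gas phase lies 6.5 kcal/mol above the minimum at the reactant end of the path; C7-C2 measures 2.45 Å (bond order 0.15), C4-B9 measures 1.71 Å (0.76). The path runs in one stage.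

Where on this path does the transition state lie? 48% of the stretch of the path in which the bonds change lies before the transition state. Judged by how far the bond changes have come at the transition state, 42% on average (under 40% early, over 60% late), the transition state is central; the per cent of the stretch says where it lies on the way, which is another measure.

How high is the saddle point, where the six atoms C2, N3, B9, C4, C5 and C7 form a boat? The calculation finds a barrier that comes to 10.5 kcal/mol above the minimum at the reactant end of the path, in electronic energy at B3LYP-D3(BJ)/def2-SVP in the gas phase. Right beside it stands a barrier that comes to 14.5 kcal/mol above the minimum at the reactant end of the path, in electronic energy at ωB97M-V/def2-TZVP//B3LYP-D3(BJ)/def2-SVP in the gas phase.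

Do C7-C2 and C4-B9 change together or one after the other? Along the path C7-C2 and C4-B9 change together. C7-C2 has made half of its change by 51% of the stretch of the path in which the bonds change, and C4-B9 has made half of its change by 54% of that stretch.

Back at the atoms C7, C2, C4 and B9, 75% of the way along the stretch of the path in which the bonds change, the electronic energy at B3LYP-D3(BJ)/def2-SVP in the gas phase lies 2.8 kcal/mol below the minimum at the reactant end of the path; C7-C2 measures 1.76 Å (bond order 0.83), C4-B9 measures 2.23 Å (0.17). The path goes on beyond the point at 75% of that stretch: the energy there is still 20.3 kcal/mol above the minimum at the product end of the path. The step as a whole has a -23.1 kcal/mol reaction energy between the minima at the two ends of the path, in electronic energy at B3LYP-D3(BJ)/def2-SVP in the gas phase.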